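`CC(C)(C)[CH:3]=[C:9]=O.BrC=[C:6]=[O:5]`

Reading the drawing, notes for later: on one side a tert-butyl group and a single hydrogen sit on C3, and C3 is double-bonded to C9, the central ketene carbon, which carries an unlabelled oxygen. On the other side C6 is the central carbon, double-bonded to O5 at one end and at the other end to a carbon bearing bromine and hydrogen. The step as drawn: `CC(C)(C)[CH:3]=[C:9]=O.BrC=[C:6]=[O:5]>>CC(C)(C)[C@@H:3]1[C:9](=O)[O:5]/[C:6]1=C\Br`. As drawn, from left to right, this step is a [2+2] cycloaddition of two ketenes to a 4-alkylidene beta-lactone (the diketene type).

Keep the two partners apart: `CC(C)(C)[CH:3]=[C:9]=O` reacts across its carbon-carbon double bond, C3-C9, while `[O:5]=[C:6]=CBr` reacts across its carbon-oxygen double bond, C6-O5. Two bonds form. C3-C6 is a new carbon-carbon bond, joining the carbon with the tert-butyl group to the central carbon of the bromine partner. C9-O5 is a new carbon-oxygen bond, joining the central carbon of the tert-butyl partner to the oxygen of the bromine partner. C3-C9 drops to a single bond, and C6-O5 drops to a single bond. The unlabelled oxygen stays double-bonded to C9, and the bromine-bearing carbon stays double-bonded to C6, as drawn on both sides of the arrow.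

New in the product is a four-membered ring, running C3, C9, O5, C6. C3 now bears the tert-butyl group and its hydrogen as a drawn stereocentre, C9 is the ring carbonyl carbon, and C6 bears the exocyclic double bond to the bromine-bearing carbon.

Barriers from the separated molecules, in electronic energy, in the gas phase, on geometries optimised at B3LYP-D3(BJ)/def2-SVP. Between B3LYP/def2-SVP and B3LYP-D3(BJ)/def2-SVP this step's barrier moves by -6.9 kcal/mol: from 19.3 kcal/mol to 12.4 kcal/mol. In its class, 266 steps computed alike, the same change comes to -6.1 kcal/mol in the median and to between -7.6 kcal/mol and -4.8 kcal/mol in eight of ten: this step lies inside that span. The barrier at B3LYP/def2-SVP with the class's median added came within 1.5 kcal/mol of the barrier at B3LYP-D3(BJ)/def2-SVP in eight of ten or more of these steps: allow for as much on a next step of the class. This step's own sum, 13.2 kcal/mol, misses its barrier at B3LYP-D3(BJ)/def2-SVP by 0.8 kcal/mol: within the allowance.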